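`C[C:8]1(C)[S:2][CH:4]=[CH:7][CH:1]=[C:3]1c1cccnc1`

Two neighbouring ring atoms carry the substituents in this case. C8 is a saturated quaternary carbon with two methyl groups, bonded to S2 and to C3, and C3 bears the pyridyl group. The reactant is a six-membered ring holding one sulfur atom, and the remaining ring atoms C4, C7 and C1 each carry one hydrogen. The reaction as drawn is `C[C:8]1(C)[S:2][CH:4]=[CH:7][CH:1]=[C:3]1c1cccnc1>>C[C:8](C)=[C:3](c1cccnc1)/[CH:1]=[CH:7]\[CH:4]=[S:2]`. The step drawn here, read from left to right, is a six-electron ring opening of a 2H-thiopyran, in which the bond from sulfur to the saturated ring carbon breaks, to an open-chain thiocarbonyl compound with a cis middle double bond. One bond breaks as drawn, S2-C8. Comparing the two drawings, S2-C4 rises to a double bond, as do C8-C3 and C1-C7, while C3-C1 and C7-C4 drop to single bonds.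

From the structures alone, the forecaster reasoned that this exchange of bonds would be unfavourable because thiocarbonyl pi bonds were weak. Some compensation should come from the two methyl groups on C8 and from the pyridyl group, which would gain conjugation with the new double bond. The forecaster concluded that the opening should be clearly endothermic and that the transition state should lie late, close to the open chain. The forecaster judged that the forming carbon-sulfur pi bond would give little stabilization at the transition state. It reasoned that the quaternary C8 should still lower the barrier somewhat by weakening the bond being broken. The forecaster expected a single concerted stage, one smooth rise and descent with no intermediate plateau.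

The path can now be followed from the reactant end. The setting, unless another is named: electronic energy, B3LYP-D3(BJ)/def2-SVP, the gas phase, with a barrier measured from the minimum at the reactant end of the path. Bond orders are Wiberg bond orders in the IAO basis. The bond to watch is S2-C8. For S2-C8, the point at 25% of the stretch of the path in which the bonds change has an electronic energy at B3LYP-D3(BJ)/def2-SVP in the gas phase of 15.2 kcal/mol above the minimum at the reactant end of the path, with 2.21 Å for S2-C8 (bond order 0.75).

Where does the transition state lie? The transition state comes at 64% of the stretch of the path in which the bonds change. On S2-C8 there, the point at 64% of the stretch of the path in which the bonds change has an electronic energy at B3LYP-D3(BJ)/def2-SVP in the gas phase of 22.5 kcal/mol above the minimum at the reactant end of the path, with 2.66 Å for S2-C8 (bond order 0.27). At 64% of that stretch the path is not yet at its end: the energy there lies 3.9 kcal/mol above the minimum at the product end of the path. The calculation assigns the step an 18.6 kcal/mol reaction energy between the minima at the two ends of the path, in electronic energy at B3LYP-D3(BJ)/def2-SVP in the gas phase. The blind forecast that the transition state would be late holds: early or late is judged here by the bond order: the breaking bond has come 74% of its way at the transition state (early under 40%, late over 60%), which makes it late; the place on the way, in per cent of the stretch, is a second measure.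

How high is the barrier? The calculation reports a barrier that comes to 30.5 kcal/mol above the minimum at the reactant end of the path, in electronic energy at ωB97M-V/def2-TZVP//B3LYP-D3(BJ)/def2-SVP in the gas phase. The path's own profile shows a barrier that comes to 22.5 kcal/mol above the minimum at the reactant end of the path, in electronic energy at B3LYP-D3(BJ)/def2-SVP in the gas phase. The blind forecast of 27.0 kcal/mol for the barrier in electronic energy above the minimum at the reactant end of the path at B3LYP-D3(BJ)/def2-SVP in the gas phase turned out 4.5 kcal/mol too high. As for the shape of the profile, the blind forecast that the path would run in one stage holds: the path has a single stage.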